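`c1ccc([N-:2][N+:6]#[CH:9])cc1.C[C:1](c1ncco1)=[O:5]`

Both reactions start from the same ketone, `CC(=O)c1ncco1`, and both build the same kind of ring on its carbonyl group. The partner of the ketone is a chain of three atoms, C9, N6 and N2, with a phenyl ring on N2. For the hydrogen member the reaction is drawn as `c1ccc([N-:2][N+:6]#[CH:9])cc1.C[C:1](c1ncco1)=[O:5]>>C[C@@:1]1(c2ncco2)[N:2](c2ccccc2)[N:6]=[CH:9][O:5]1`. Two bonds form, C9-O5 and N2-C1, while O5-C1 drops to a single bond and N6-C9 drops from a triple to a double bond. C1, N2, N6, C9 and O5 then make up a five-membered ring. The partner in the chloro member is `Cl[C:9]#[N+:6][N-:2]c1ccccc1`, with chlorine in the place of hydrogen on C9. The exchanged group therefore sits directly on an atom that gains a bond, and the ketone, the phenyl ring and the bonds drawn as changing are shared by both reactions.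

Three questions are open. What does the exchange do to the barrier? What happens at the transition state, on the reacting atoms? And where does each step end?

Unless something else is named, an energy here is an electronic energy at ωB97M-V/def2-TZVP on geometries from B3LYP-D3(BJ)/def2-SVP in the gas phase and a barrier is counted from the separated molecules. For this pair, going from the hydrogen member to the chloro member lowers the barrier in electronic energy above the separated molecules at ωB97M-V/def2-TZVP//B3LYP-D3(BJ)/def2-SVP in the gas phase by 1.7 kcal/mol, from 4.7 kcal/mol to 3.0 kcal/mol.

Now the transition states. Bond orders are Wiberg bond orders in the IAO basis and charges are IAO charges, at B3LYP-D3(BJ)/def2-SVP. As for the position of the saddle point on the path, the transition state is early in both members.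

The exchange was made on C9. The bond to ask about next is the one that C9 gains, C9-O5. How long is it? The hydrogen member has C9-O5 at 1.98 Å at the transition state of the hydrogen member, and the chloro member has C9-O5 at 2.01 Å at the transition state of the chloro member.

The other new bond joins N2 to C1, and N2 stands two bonds away from C9. For this bond and for the atoms around it, the two members are about the same in the N2-C1 distance, the charge on N2, the charge on O5 and the charge on C1, all at the transition state.

C9 itself remains. What charge does it carry once the two molecules have met? Here, the charge on C9 at the transition state of the hydrogen member, 0.03 e, is more negative than that at the transition state of the chloro member, 0.08 e.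

Each path ends at its ring: `C[C@]1(c2ncco2)OC=NN1c1ccccc1` for the hydrogen member and `C[C@]1(c2ncco2)OC(Cl)=NN1c1ccccc1` for the chloro member. How do the two ends compare? In the calculation, the reaction energy in electronic energy between the separate, relaxed molecules of the two sides at ωB97M-V/def2-TZVP//B3LYP-D3(BJ)/def2-SVP in the gas phase for the chloro member, -57.9 kcal/mol, is lower than that for the hydrogen member, -53.3 kcal/mol.

A second pair of barriers stands beside the first: the barrier in electronic energy above the separated molecules at B3LYP-D3(BJ)/def2-SVP in the gas phase for the hydrogen member, 1.3 kcal/mol, is higher than that for the chloro member, -1.0 kcal/mol.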